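I start with what is drawn. The reactant is `CO[C:2]([O:3][C@@H:1](C1CC1)[CH:7]=[CH2:6])=[CH2:8]`. C1 is a stereocentre and carries three things I care about: the oxygen O3, a cyclopropyl ring, and the vinyl group made of C7 and C6. O3 leads on to C2. C2 bears a methoxy group and a terminal methylene, C8. The product is `CO[C:2](=[O:3])[CH2:8][CH2:6]/[CH:7]=[CH:1]/C1CC1`. There C2 is an ester carbonyl carbon, and the cyclopropyl ring sits on an alkene.

Now the bonds. C8-C6 forms. O3-C1 breaks. C2-O3 rises to a double bond. C1-C7 rises to a double bond. C8-C2 drops to a single bond. C7-C6 drops to a single bond. At the transition state the reacting atoms make a ring of six atoms, and its shape is a boat.

What would one say from the structures alone? The forecaster reasoned that the methoxy group on C2 would stabilise positive character at C2 and O3 as the carbon-oxygen bond stretches, but it was mistaken about O3, which takes on negative, enolate-like character in this kind of rearrangement. It reasoned that the cyclopropyl group would stabilise positive character at C1. From this it expected the breaking of O3-C1 to run ahead of the forming of C8-C6. The forecaster thought the boat would cost extra over a chair, and that the methoxy group would take some of the barrier back. Its barrier guess should be read as the balance of those two. The forecaster pictured a transition state near the middle of the path. It expected one continuous stage through one saddle.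

I need conventions before any value. For the energies, energies are given in electronic energy at B3LYP-D3(BJ)/def2-SVP in the gas phase, unless something else is named, and a barrier is counted from the minimum at the reactant end of the path. For the bonds, the bond orders are of Wiberg's kind, in the IAO basis.

I walk from the reactant end. I stop where the energy tops out. There I look at the carbon-carbon distance and the carbon-oxygen distance. In the calculation, 34% into the stretch of the path in which the bonds change, the electronic energy at B3LYP-D3(BJ)/def2-SVP in the gas phase stands at 17.7 kcal/mol above the minimum at the reactant end of the path; C8-C6 is 2.68 Å long (bond order 0.18), O3-C1 is 1.90 Å long (0.44). Where is the saddle? The transition state lies at 34% of the stretch of the path in which the bonds change. Regarding its position, the blind forecast that the transition state would be central does not hold: judged by how far the bond changes have come, the transition state is early.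

How high is it? The path's own top corresponds to a barrier in electronic energy above the minimum at the reactant end of the path at B3LYP-D3(BJ)/def2-SVP in the gas phase that comes to 17.7 kcal/mol. Single points on the same geometries give a barrier in electronic energy above the minimum at the reactant end of the path at ωB97M-V/def2-TZVP//B3LYP-D3(BJ)/def2-SVP in the gas phase that comes to 23.5 kcal/mol. On the height, the blind forecast of 29.0 kcal/mol for the barrier in electronic energy above the minimum at the reactant end of the path at B3LYP-D3(BJ)/def2-SVP in the gas phase was 11.3 kcal/mol too high.

Which bond moves when? I look for the midpoint of each change. For the bond to oxygen, O3-C1 is half changed at 33% of the stretch of the path in which the bonds change. For the new carbon-carbon bond, C8-C6 is half changed at 60% of that stretch. As for the sequence, the blind forecast that O3-C1 would change before C8-C6 along the path holds: along the path O3-C1 changes before C8-C6.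

I go on toward the product end. What to check there is the distance between C8 and C6, and what remains between O3 and C1. The computed path shows that 74% into the stretch of the path in which the bonds change, the electronic energy at B3LYP-D3(BJ)/def2-SVP in the gas phase stands at 0.8 kcal/mol above the minimum at the reactant end of the path; C8-C6 is 2.10 Å long (bond order 0.69), O3-C1 is 2.31 Å long (0.08).

One question is left: how many stages does the path have? The blind forecast that the path would run in one stage holds: the path has a single stage.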